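A: On seeing the structures, the forecaster thought of a methyl group handed across the molecule. The reactant is `[H]/N=C(\C#N)NCC`, with labels `[H]/[N:6]=[C:7](\C#N)[NH:4][CH2:8][CH3:2]`. The methyl carbon C2 sits on the methylene carbon C8, and C8 hangs on the amine nitrogen N4. N4 is bonded to C7, which also carries the imine nitrogen N6 and the cyano group.

B: And what has to happen to reach `[N-]=C=[C:7]([NH:6][CH3:2])[NH:4][CH2+:8]`?

A: C2-C8 breaks and C2-N6 forms. The reacting atoms C2, C8, N4, C7 and N6 make a ring of five in the transition state. As drawn, the product bears a positive formal charge on C8 and a negative one on the terminal nitrogen of the former cyano group.

B: How did the forecaster go from there to a geometry?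

A: The forecaster reasoned, mistakenly, that the cation left on C8 would get only weak help from N4, whose lone pair in fact helps strongly by forming an iminium ion. It reasoned that the negative charge would have to be pushed out onto the cyano group, with nothing around the molecule to ease the separation. The product should therefore lie high above the reactant, and the transition state was expected to look like the product.

B: Which would mean what for the two partial bonds?

A: The forecaster pictured a roughly flat methyl group between C8 and N6 with both contacts long. It expected the new bond to N6 to be already fairly short and the old bond to C8 to be well stretched.

B: And the height of the climb?

A: The forecaster argued that the cost of making separated charges should set the barrier, and that the five-membered arrangement would keep the methyl group from the in-line passage it should want. It expected a very large barrier.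

B: Then the geometry of the saddle point, please.

A: The calculation gives C2-C8 measuring 1.53 Å at the reactant end of the path, and it places C2-N6 at 2.11 Å and C2-C8 at 2.40 Å at the transition state. The saddle point carries a single imaginary frequency of 573i cm-1, and the path has a single stage.

B: How far have the bonds changed there?

A: A word on the measures: the charges are IAO charges and the bond orders are of Wiberg's kind, in the IAO basis, at B3LYP-D3(BJ)/def2-SVP. By these the calculation finds a C2-N6 bond order of 0.48 at the transition state and a C2-C8 bond order of 0.45. Averaged, the two forming and breaking bonds have made 52% of their change in bond order on average.

B: Does C8 show positive charge at that point?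

A: The calculation puts -0.13 e on C8 at the reactant end of the path and -0.25 e on C8 at the transition state.

B: Now the energies.

A: The convention comes before them: energies are given in electronic energy at ωB97M-V/def2-TZVP//B3LYP-D3(BJ)/def2-SVP in the gas phase, unless something else is named, and a barrier is counted from the minimum at the reactant end of the path. The calculation gives a barrier of 89.8 kcal/mol in electronic energy above the minimum at the reactant end of the path at ωB97M-V/def2-TZVP//B3LYP-D3(BJ)/def2-SVP in the gas phase. For the whole step it gives a reaction energy of 43.4 kcal/mol in electronic energy between the minima at the two ends of the path at ωB97M-V/def2-TZVP//B3LYP-D3(BJ)/def2-SVP in the gas phase.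

B: Does the choice of functional matter for the climb?

A: According to the calculation, on this one geometry the barrier in electronic energy above the minimum at the reactant end of the path in the gas phase comes to 82.4 kcal/mol at B3LYP-D3(BJ)/def2-SVP, 88.2 kcal/mol at M06-2X/def2-TZVP and 89.8 kcal/mol at ωB97M-V/def2-TZVP.

B: Then the guesses, one at a time. The barrier?

A: On the barrier, the blind forecast of 78.0 kcal/mol for the barrier in electronic energy above the minimum at the reactant end of the path at ωB97M-V/def2-TZVP//B3LYP-D3(BJ)/def2-SVP in the gas phase came out 11.8 kcal/mol too low.

B: The bond to nitrogen?

A: For that contact, the blind forecast of 1.95 Å for C2-N6 at the transition state came out 0.16 Å too short.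

B: The bond being given up?

A: There, the forecast of 2.20 Å for C2-C8 came out 0.20 Å too short.

B: And the place of the saddle point on the path?

A: On that point, the blind forecast that the transition state would be late does not hold: this is a central transition state.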